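Start with the two partners as drawn. The furan `CO[c:2]1[cH:7][cH:3]o[cH:9]1` carries a methoxy group on C2, right beside C9, and its ring oxygen sits between C9 and C3. The aldehyde `[O:4]=[CH:6]CF` has its carbonyl carbon C6 and its oxygen O4, and on C6 sits a methylene that bears fluorine. The second member uses `[O:4]=[CH:6]Cc1cccnc1` in its place, the same aldehyde with a 3-pyridyl ring on that methylene. The furan stays as it is. The change sits on the methylene next to C6, and that methylene makes and breaks no bond. Drawn out for the fluoro member, the reaction is `CO[c:2]1[cH:7][cH:3]o[cH:9]1.FC[CH:6]=[O:4]>>CO[C:2]1=[CH:7][C@@H:3]2O[C@H:9]1[O:4][C@H:6]2CF`. In both members two bonds form, C3-C6 and C9-O4, and C6-O4, C2-C9 and C3-C7 drop to single bonds while C7-C2 rises to a double bond.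

The forecaster reasoned that the methoxy group would push electrons into the furan. It reasoned that the reaction would hinge on how willing the carbonyl was to accept them. The forecaster argued that fluorine would pull electrons strongly through the single bonds and make C6 more electrophilic. It thought the pyridine ring would withdraw only weakly, with the methylene cutting off any conjugation with the carbonyl. The forecaster concluded that the fluoro member should have the lower barrier. It guessed a size for the gap as well.

What follows is electronic energy at ωB97M-V/def2-TZVP on geometries from B3LYP-D3(BJ)/def2-SVP in the gas phase, with each barrier counted from the separated molecules, wherever nothing else is named. The members are compared by their exo transition states, and the endo ones are left out. The blind forecast that the fluoro member would have the lower barrier holds: the barrier in electronic energy above the separated molecules at ωB97M-V/def2-TZVP//B3LYP-D3(BJ)/def2-SVP in the gas phase for the fluoro member, 20.9 kcal/mol, is lower than that for the 3-pyridyl member, 23.7 kcal/mol. On the size of the gap, the blind forecast of 2.0 kcal/mol for the gap by which the fluoro member would lie below the other, both barriers taken in electronic energy above the separated molecules at ωB97M-V/def2-TZVP//B3LYP-D3(BJ)/def2-SVP in the gas phase, came out 0.8 kcal/mol too small, which counts as a hit. In the calculation, the barrier in electronic energy above the separated molecules at ωB97M-V/def2-TZVP//B3LYP-D3(BJ)/def2-SVP in the gas phase of the 3-pyridyl member lies 2.8 kcal/mol above that of the fluoro member.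

Now to the transition state of each member. The bond orders are of Wiberg's kind, in the IAO basis and the charges are IAO charges, at B3LYP-D3(BJ)/def2-SVP. The change stands on the methylene beside C6. The bond to ask about next is C3-C6, with C9-O4 as its partner. At the transition state of the fluoro member, C3-C6 is further along than C9-O4, and at the transition state of the 3-pyridyl member, C9-O4 is less advanced than C3-C6. The transition state is central in both members. The two members are about the same in the share of its change in bond order that C3-C6 has made, the share of its change in bond order that C9-O4 has made, the charge on C3, the charge on C9, the charge on C6 and the charge on O4, all at the transition state.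

The step ends in the bridged product, `COC1=C[C@@H]2O[C@H]1O[C@H]2CF` for the fluoro member and `COC1=C[C@@H]2O[C@H]1O[C@H]2Cc1cccnc1` for the other. Between these two ends, the reaction energy in electronic energy between the separate, relaxed molecules of the two sides at ωB97M-V/def2-TZVP//B3LYP-D3(BJ)/def2-SVP in the gas phase for the fluoro member, -7.5 kcal/mol, is lower than that for the 3-pyridyl member, -5.3 kcal/mol. The method behind the geometries has its say on the barriers too: the barrier in electronic energy above the separated molecules at B3LYP-D3(BJ)/def2-SVP in the gas phase for the fluoro member, 18.1 kcal/mol, is lower than that for the 3-pyridyl member, 21.0 kcal/mol.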